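Which way round does `[N-:3]=[N+:5]=[O:8]` add across the triple bond of `[CH:7]#[C:9]c1cccc(Cl)c1`, and does the calculation separate the two orientations?

Both paths start from these two molecules, and both end in a five-membered ring. The three-atom chain is drawn with a negative charge on N3, a positive charge on N5 and a neutral O8. N3 and O8 are its two ends, and N5 stands between them. The alkyne has two carbons: C9 carries the chlorophenyl ring and C7 carries the hydrogen. Each path joins the two ends of the chain to the two alkyne carbons, so two bonds form and no atom leaves. N3, N5, O8, C7 and C9 become the five ring atoms in either case. N5 gains no new partner, C7 and C9 stay bonded to each other, and the chlorophenyl ring remains a substituent on C9.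

The fork lies in which end of the chain meets which carbon. On the substituted carbon at nitrogen path, `[N-:3]=[N+:5]=[O:8].Clc1cccc([C:9]#[CH:7])c1>>Clc1cccc(-[c:9]2[n:3][n:5][o:8][cH:7]2)c1`, O8-C7 and N3-C9 form. Its product is `Clc1cccc(-[c:9]2[cH:7][o:8][n:5][n:3]2)c1`, with C9 bound to nitrogen and C7 bound to oxygen. On the substituted carbon at oxygen path, `[N-:3]=[N+:5]=[O:8].Clc1cccc([C:9]#[CH:7])c1>>Clc1cccc(-[c:9]2[o:8][n:5][n:3][cH:7]2)c1`, O8-C9 and N3-C7 form. Its product is `Clc1cccc(-[c:9]2[cH:7][n:3][n:5][o:8]2)c1`, with C9 bound to oxygen and C7 bound to nitrogen. The two products contain the same atoms and differ in the place of the chlorophenyl ring relative to the chain.

Throughout this answer, bond orders are Wiberg bond orders in the IAO basis, at B3LYP-D3(BJ)/def2-SVP. Several questions stay open. How far have the new bonds come at each transition state? How high is each barrier? Do the two reaction energies differ? And how evenly do the two new bonds move on each path?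

On both paths the reacting atoms at the transition state form a ring of five atoms. Start with the substituted carbon at nitrogen path, where the nitrogen end of the chain meets the carbon with the chlorophenyl ring. O8-C7 stands at 25% of its change in bond order at the transition state of the substituted carbon at nitrogen path, and N3-C9 stands at 29% of its change in bond order. The two forming bonds have made 27% of their change in bond order on average.

Now the other orientation, where the ends of the chain change partners. O8-C9 stands at 21% of its change in bond order at the transition state of the substituted carbon at oxygen path, and N3-C7 stands at 31% of its change in bond order. The two forming bonds have made 26% of their change in bond order on average.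

How high are the two barriers? Unless the sentence names something else, read every energy as electronic energy at ωB97M-V/def2-TZVP on geometries from B3LYP-D3(BJ)/def2-SVP in the gas phase and every barrier as measured from the separated molecules. With that convention in place, the barrier in electronic energy above the separated molecules at ωB97M-V/def2-TZVP//B3LYP-D3(BJ)/def2-SVP in the gas phase on the substituted carbon at nitrogen path, 29.9 kcal/mol, and that on the substituted carbon at oxygen path, 29.0 kcal/mol, are about the same.

And the gap between them? The barrier in electronic energy above the separated molecules at ωB97M-V/def2-TZVP//B3LYP-D3(BJ)/def2-SVP in the gas phase of the substituted carbon at oxygen path and that of the substituted carbon at nitrogen path lie 0.9 kcal/mol apart, which counts as about the same. The substituted carbon at oxygen path and the substituted carbon at nitrogen path lie too close to name a winner.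

The two products come next. On the product side, the reaction energy in electronic energy between the separate, relaxed molecules of the two sides at ωB97M-V/def2-TZVP//B3LYP-D3(BJ)/def2-SVP in the gas phase on the substituted carbon at nitrogen path, -45.0 kcal/mol, and that on the substituted carbon at oxygen path, -46.0 kcal/mol, are about the same.

What sets the two transition states apart? Begin with their place on the path. The transition state is early in both paths. Now the average progress of the new bonds. The mean share of their change in bond order that the two forming bonds have made at the transition state of the substituted carbon at nitrogen path, 27%, and that at the transition state of the substituted carbon at oxygen path, 26%, are about the same.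

How evenly do the two new bonds move on each path? The synchronicity at the transition state of the substituted carbon at nitrogen path, 0.92, is larger than that at the transition state of the substituted carbon at oxygen path, 0.80. One question remains for the pair N3-C9 and O8-C7: does either of them stand in front? At the transition state of the substituted carbon at nitrogen path, N3-C9 and O8-C7 are about equally far along.

One more pair of barriers comes from the method of the geometries themselves. The barrier in electronic energy above the separated molecules at B3LYP-D3(BJ)/def2-SVP in the gas phase on the substituted carbon at oxygen path, 23.3 kcal/mol, is lower than that on the substituted carbon at nitrogen path, 24.6 kcal/mol.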